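What does each molecule bring to the reacting atoms in this step, and which bonds are new on the other side?

Start with the groups as they stand in the drawing: `COC(=O)C[C:7]#[N+:9][S-:8].c1cc([C:4]#[CH:2])co1>>COC(=O)C[c:7]1[n:9][s:8][c:4](-c2ccoc2)[cH:2]1`. As drawn, from left to right, this step is a 1,3-dipolar cycloaddition of a nitrile sulfide to an alkyne.

In `COC(=O)C[C:7]#[N+:9][S-:8]`, C7 carries a methylene group, and that methylene group carries the methyl ester group. The ester group stands one carbon away from C7, with its carbonyl carbon unlabelled. C7 is triple-bonded to N9, which bears the formal positive charge. N9 is bonded to S8, which bears the formal negative charge and has no other partner. In `c1cc([C:4]#[CH:2])co1`, the alkyne is C2-C4. Its end carbon C2 carries a hydrogen and no other group. C4 is bonded directly to a furan ring, at a ring carbon that is not next to the ring oxygen.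

On the product side stands one molecule, `COC(=O)C[c:7]1[n:9][s:8][c:4](-c2ccoc2)[cH:2]1`. It is an isothiazole, with a five-membered ring. The ring atoms, in order, are C7, N9, S8, C4 and C2.

Two bonds are new. C7-C2 forms between the nitrile carbon and the hydrogen-bearing end of the alkyne. S8-C4 forms between the sulfur and the alkyne carbon that bears the furan ring. No bond breaks as drawn. C7-N9 and C2-C4, both drawn triple in the reactants, are ring bonds in the product, and the formal charges on N9 and S8 are gone.

The two levels differ in how the energy is computed, not in the structures: the geometries are those of B3LYP-D3(BJ)/def2-SVP; by reaction energy is meant the difference between the separate, relaxed molecules of the two sides; the energies are electronic, in the gas phase. This step's reaction energy is -84.1 kcal/mol at B3LYP-D3(BJ)/def2-SVP and -88.9 kcal/mol at ωB97M-V/def2-TZVP: a shift of -4.8 kcal/mol. In this class, with 396 steps counted, the same change of level shifts the reaction energy by -6.5 kcal/mol in the median, by -8.3 kcal/mol to -4.7 kcal/mol in eight of ten; this step is among those counted and lies inside that span. With a further step of this class in hand, the estimate of the reaction energy at ωB97M-V/def2-TZVP is the value at B3LYP-D3(BJ)/def2-SVP less 6.5 kcal/mol, give or take 1.8 kcal/mol, as far as that span reaches from the median; what the margin covers is the shift's spread among the counted steps, not the error of either level. Applied to this step, the rule turns -84.1 kcal/mol into -90.6 kcal/mol (less 6.5 kcal/mol); at ωB97M-V/def2-TZVP the calculation gives -88.9 kcal/mol; the two values lie 1.7 kcal/mol apart, inside the margin.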